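What sits on the reacting atoms of `O=[C:9]1[O:2][CH2:8][CH:1]=[CH:4][C@H:6]1C(F)(F)F`? The ring has six atoms: the carbonyl carbon C9, the ring oxygen O2, the methylene carbon C8, the alkene carbons C1 and C4, and C6. The trifluoromethyl group stands on C6, which also bears one hydrogen and is bonded to both C9 and C4. C8 carries two hydrogens and is bonded to O2 on one side and C1 on the other.

What has to happen to these atoms? C6-C9 breaks and C8-O2 breaks, so C9 and O2 leave with the carbonyl oxygen as carbon dioxide. O2-C9 rises to a double bond. C6-C4 and C1-C8 each rise to a double bond and C4-C1 drops to a single bond, so the four carbons C6, C4, C1 and C8 remain as a diene with the trifluoromethyl group at one end.

Where, then, is the fork? The list of changing bonds is the same on both paths, and the difference lies in the product. The E-alkene path leads to `[CH2:8]=[CH:1]/[CH:4]=[CH:6]/C(F)(F)F` beside `O=C=O`, and the Z-alkene path leads to `[CH2:8]=[CH:1]/[CH:4]=[CH:6]\C(F)(F)F` beside the same carbon dioxide. In the first diene the trifluoromethyl group and C1 lie on opposite sides of C6-C4, and in the second they lie on the same side.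

What could tell two such paths apart? The forecaster reasoned that they would differ in the orientation of the trifluoromethyl group at C6. The forecaster pictured the group pointing away from the ring on the way to the E-alkene. The group should lean over the ring toward C8 and its hydrogens on the way to the Z-alkene. The forecaster argued that its fluorines would be repelled by those hydrogens, and, mistakenly, that the hydrogen on C1 would add a second penalty as the double bond developed, when in fact the ring holds that hydrogen pointing away from the group. The forecaster assumed that the electronic pull of the group would be equal on both paths. The forecaster expected that the E-alkene path would have the lower barrier. The forecaster judged that a somewhat flexible ring would keep the gap between the paths in bounds.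

What follows is electronic energy at ωB97M-V/def2-TZVP on geometries from B3LYP-D3(BJ)/def2-SVP in the gas phase wherever nothing else is named, with each barrier counted from the reactant at its lowest located minimum. The blind forecast that the E-alkene path would have the lower barrier holds: the barrier in electronic energy above the reactant at its lowest located minimum at ωB97M-V/def2-TZVP//B3LYP-D3(BJ)/def2-SVP in the gas phase on the Z-alkene path, 52.2 kcal/mol, is higher than that on the E-alkene path, 46.0 kcal/mol. As to the width of the gap, the blind forecast of 2.5 kcal/mol for the gap by which the E-alkene path would lie below the other, both barriers taken in electronic energy above the reactant at its lowest located minimum at ωB97M-V/def2-TZVP//B3LYP-D3(BJ)/def2-SVP in the gas phase, came out 3.7 kcal/mol too small.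

How far apart do the two transition states lie? The barrier in electronic energy above the reactant at its lowest located minimum at ωB97M-V/def2-TZVP//B3LYP-D3(BJ)/def2-SVP in the gas phase of the Z-alkene path lies 6.2 kcal/mol above that of the E-alkene path, and the E-alkene path is favoured over the Z-alkene path, of the paths computed.

Next come the end points: where do the separated products of each path lie against the reactant? The reaction energy in electronic energy between the separate, relaxed molecules of the two sides at ωB97M-V/def2-TZVP//B3LYP-D3(BJ)/def2-SVP in the gas phase on the Z-alkene path, 1.1 kcal/mol, is higher than that on the E-alkene path, -1.6 kcal/mol.

The next thing to know lies at the transition states themselves: how far has each changing bond come there? For that question, the bond orders are of Wiberg's kind, in the IAO basis and the charges are IAO charges, at B3LYP-D3(BJ)/def2-SVP. Where along the path do the saddle points stand? The transition state is central in both paths. Which of the two breaking bonds has moved on further on the E-alkene path? At the E-alkene transition state, C6-C9 is less advanced than C8-O2. And what of the same two bonds on the Z-alkene path? At the Z-alkene transition state, C8-O2 is further along than C6-C9. Do the two transition states differ in these shares, or in the charges on the reacting atoms? The two paths are about the same in the share of its change in bond order that C6-C9 has made, the share of its change in bond order that C8-O2 has made, the charge on C6, the charge on C8, the charge on O2 and the charge on C9, all at the transition state.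

And what does the method behind the geometries give for the same two barriers? The barrier in electronic energy above the reactant at its lowest located minimum at B3LYP-D3(BJ)/def2-SVP in the gas phase on the Z-alkene path, 46.2 kcal/mol, is higher than that on the E-alkene path, 40.8 kcal/mol.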